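Which bonds have to be made and broken in `C[C:5](=[O:4])[C:3](c1cccnc1)=[C:8]=[O:7].C[C:2](C(F)(F)F)=[O:6]>>C[C:5]1=[C:3](c2cccnc2)[C:8](=[O:7])[O:6][C@:2](C)(C(F)(F)F)[O:4]1`?

As drawn, from left to right, this step is a [4+2] cycloaddition of an alpha-oxoketene with a carbonyl compound to a 1,3-dioxin-4-one.

Two bonds form, O4-C2 and C8-O6. The bonds O4-C5, C3-C8 and C2-O6 each drop to a single bond. C5-C3 rises to a double bond. No atom leaves: every atom of the two reactants stands in the product.

What does the ketene bring to these changes? It is an open chain. C8 is the central carbon of the ketene unit, double-bonded to O7 and to C3. C3 bears a pyridine ring, bound through the ring carbon one atom removed from the ring nitrogen, and is also joined to C5. C5 is a carbonyl carbon with O4 as its oxygen and a methyl group as its other substituent. The four atoms O4, C5, C3 and C8 thus form an unbroken chain with an oxygen at one end and the ketene carbon at the other.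

And the second molecule? It is a ketone, with C2 as its carbonyl carbon and O6 as its oxygen. C2 bears a methyl group and a trifluoromethyl group. The two atoms C2 and O6 are what this partner gives to the new ring.

What is new in the product? The two new bonds close a six-membered ring of C5, C3, C8, O6, C2 and O4. C2 now bears both ring oxygens beside its methyl and trifluoromethyl groups, and it is a stereocentre, drawn in one configuration. C8 is now a carbonyl carbon bonded to the ring oxygen O6.

On geometries from B3LYP-D3(BJ)/def2-SVP throughout: electronic energies in the gas phase, with barriers from the complex of the two partners. At B3LYP-D3(BJ)/def2-SVP the saddle point lies 1.2 kcal/mol below the separated molecules and above the complex to which they first bind, 10.0 kcal/mol below them: the barriers here count from that complex. The depth of the complex is no sharp number here: in a double-zeta basis close partners borrow each other's basis functions, and that lowers both the complex and the transition state by a few kcal/mol against the separated molecules.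

At B3LYP-D3(BJ)/def2-SVP this step's barrier is 8.8 kcal/mol, at ωB97M-V/def2-TZVP 11.3 kcal/mol: a move by +2.5 kcal/mol. The class's own record, 248 steps computed alike: a median move of +3.2 kcal/mol, eight of ten from +2.1 kcal/mol to +3.8 kcal/mol: this step lies inside that span. A next step of this class computed alike: its barrier at B3LYP-D3(BJ)/def2-SVP plus the class's median, give or take 1.1 kcal/mol, is what to expect at ωB97M-V/def2-TZVP: it held in eight of ten or more of these steps. For this step the sum is 12.0 kcal/mol and the barrier at ωB97M-V/def2-TZVP 11.3 kcal/mol: 0.7 kcal/mol apart, within the allowance; taken as it is, the barrier at B3LYP-D3(BJ)/def2-SVP misses that at ωB97M-V/def2-TZVP by 2.5 kcal/mol; this step is itself among the 248 steps counted.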